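Note to self, start from the drawing. The diene is `CS/[CH:9]=[CH:5]/[CH:1]=[CH2:3]`: an open chain of four carbons, C9, C5, C1 and C3, with a methylthio group on C9, its sulfur bonded directly to that reacting carbon. C5 and C1 each carry one hydrogen and no other group. C3 is a methylene end with two hydrogens. The partner is nitrosomethane, `C[N:2]=[O:6]`: a methyl group stands on N2, and O6 is bonded to N2 alone and carries no group at all. The methyl carbon and the methyl on sulfur take no part in the bond changes.

The whole change as drawn is `CS/[CH:9]=[CH:5]/[CH:1]=[CH2:3].C[N:2]=[O:6]>>CS[C@@H:9]1[CH:5]=[CH:1][CH2:3][N:2](C)[O:6]1`. The methylene end bonds to nitrogen: C3-N2 forms. The sulfur-bearing end bonds to oxygen: C9-O6 forms, in the same step. Inside the chain, C1-C5 rises to a double bond, C3-C1 drops to a single bond and C5-C9 drops to a single bond. In the partner, N2-O6 drops to a single bond, and the two atoms stay joined. At the transition state the reacting atoms form a ring of six, and the path taken is the endo one.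

The product is `CS[C@@H:9]1[CH:5]=[CH:1][CH2:3][N:2](C)[O:6]1`, a six-membered ring. Walking round it: O6, N2, C3, C1, C5, C9, and back to O6. The methyl group ends up on the ring nitrogen N2, which is bonded to O6 and C3 as well. The methylthio group ends up on C9, right next to the ring oxygen, and C9 now bears sulfur, oxygen, C5 and one hydrogen, with its configuration drawn as a stereocentre. C3 is now a ring methylene beside nitrogen. The one double bond of the ring lies between C1 and C5.

For this reaction's class there is a card, counted over 34 reactions that we computed ourselves; as drawn, each is a hetero-Diels-Alder reaction of a diene with a heterodienophile, and each has a path that joins its two ends; all of them are computed here along the path that takes the endo approach, form pairings other than those of a cyclopentadiene, a furan, butadiene, a 1-substituted open-chain diene or a 2-substituted open-chain diene with an aliphatic aldehyde, and have 7 to 9 non-hydrogen atoms in all. Energies are electronic energies at ωB97M-V/def2-TZVP//B3LYP-D3(BJ)/def2-SVP in the gas phase; a barrier counts from the separated molecules. On the card the middle eight tenths of the barriers run from 11.8 kcal/mol to 19.4 kcal/mol, around a median of 13.6 kcal/mol. Tried on its own members, each left out in turn, the median of the others misses the calculated barrier by 2.8 kcal/mol on the mean; 59% of these estimates lie within two kcal/mol. Made without this reaction, the estimate is 13.6 kcal/mol. The barrier from the calculation itself is 11.5 kcal/mol. This barrier lies under the lower end of the span in which eight of ten of the card's barriers lie. The estimate came out 2.1 kcal/mol too high, a miss smaller than the card's mean error of 2.8 kcal/mol. At the saddle point, for C3-N2 eight of ten of the card's reactions have 1.66 Å to 1.97 Å, the card estimates 1.93 Å, and the calculation gives 1.96 Å; for C9-O6 eight of ten of the card's reactions have 2.06 Å to 2.64 Å, the card estimates 2.56 Å, and the calculation gives 2.60 Å. The saddle point is early, judged by how far the bond changes have come.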